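I start at the reactant end of the path, where every bond is still as drawn on the left. The step is `FC(F)(F)c1cccc([CH2:2][C:7][Cl:8])c1>>FC(F)(F)c1cccc(/[CH:2]=[CH:7]\[Cl:8])c1`. The ring is a benzene ring of six carbons. It carries a trifluoromethyl group and a two-carbon side chain, with one ring carbon between them. Ring and trifluoromethyl group are drawn alike on both sides, so I set them aside.

Now the side chain. C2 is bonded to the ring, to C7, to H2 and to one further hydrogen. C7 is bonded to C2 and to Cl8, and to nothing else. That makes two bonds on C7 as drawn on the left. On the right, C7 is bonded to C2, Cl8 and the former H2, and C2 and C7 share a double bond. C2 keeps its ring bond and its other hydrogen. Cl8 stays on C7. The one atom that changes its partner is H2.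

As drawn, from left to right, this step is a 1,2-shift of hydrogen in a singlet carbene.

I can name what the drawing demands. H2-C2 breaks. H2-C7 forms. C2-C7 rises to a double bond. The drawing gives me connections and nothing on energy, so from here the calculation has to speak. I will take the path in order, from the left of the drawing to the right.

Two conventions come in here. Bond orders are Wiberg bond orders in the IAO basis. The level is B3LYP-D3(BJ)/def2-SVP in the gas phase and the energies are given in electronic energy, unless something else is named; a barrier is counted from the minimum at the reactant end of the path.

I look at H2 with its two neighbours, C2 and C7. At 1% of the stretch of the path in which the bonds change the electronic energy at B3LYP-D3(BJ)/def2-SVP in the gas phase is 3.9 kcal/mol above the minimum at the reactant end of the path, with H2-C7 at 1.90 Å (bond order 0.08), H2-C2 at 1.13 Å (0.83).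

Where does the transition state lie? The transition state lies at 50% of the stretch of the path in which the bonds change.

What do H2-C7 and H2-C2 show at that point? At 50% of the stretch of the path in which the bonds change the electronic energy at B3LYP-D3(BJ)/def2-SVP in the gas phase is 10.2 kcal/mol above the minimum at the reactant end of the path, with H2-C7 at 1.38 Å (bond order 0.39), H2-C2 at 1.28 Å (0.50).

How high is the barrier? The calculation gives a barrier of 10.2 kcal/mol in electronic energy above the minimum at the reactant end of the path at B3LYP-D3(BJ)/def2-SVP in the gas phase. Right beside it stands a barrier of 11.2 kcal/mol in electronic energy above the minimum at the reactant end of the path at ωB97M-V/def2-TZVP//B3LYP-D3(BJ)/def2-SVP in the gas phase.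

How far have the bond changes come at the transition state? Judged by how far the bond changes have come at the transition state, 41% on average (under 40% early, over 60% late), the transition state is central; the per cent of the stretch says where it lies on the way, which is another measure. The path runs in one stage.

Now the other side of the transition state, with H2-C7 and H2-C2 once more. At 99% of the stretch of the path in which the bonds change the electronic energy at B3LYP-D3(BJ)/def2-SVP in the gas phase is 22.0 kcal/mol below the minimum at the reactant end of the path, with H2-C7 at 1.13 Å (bond order 0.89), H2-C2 at 1.75 Å (0.05). At 99% of that stretch the path is not yet at its end: the energy there lies 42.4 kcal/mol above the minimum at the product end of the path. The step as drawn has a -64.4 kcal/mol reaction energy in electronic energy between the minima at the two ends of the path at B3LYP-D3(BJ)/def2-SVP in the gas phase.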